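What can be taken as given here, and what has to be shown? Only the drawing is given, so the drawing comes first: `COc1cccc(-c2cc[n:3][c:7]([N:9]=[N+:6]=[N-:1])c2)c1>>COc1cccc(-c2cc[n:3]3[c:7](c2)[n:9][n:6][n:1]3)c1`.

On the left stands a pyridine ring with its ring nitrogen N3. Next to N3 sits C7, and C7 carries the azide group, a chain of three nitrogens in the order N9, N6, N1, with N9 bonded to C7 and N1 at the open end. The formal charges lie on that chain: plus on N6, minus on N1. N3 carries no substituent. The other ring neighbour of C7 is a carbon bearing hydrogen, and the ring carbon beyond it holds a phenyl ring with a methoxy group. That group is bonded to neither N3 nor C7, and it stands unchanged on both sides of the arrow.

The step drawn here, read from left to right, is an azide-tetrazole ring closure.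

On the right, N1 is bonded to N3. The product as drawn has a five-membered ring fused to a six-membered ring. So the one bond that the drawing shows as new is N3-N1, and no bond is drawn as broken. Throughout, bond orders are Wiberg bond orders in the IAO basis and charges are IAO charges. By these computed bond orders two further bonds take part: C7-N9 goes up and N6-N1 goes down.

That is as much as the drawing can tell. A careful reader still has to ask four things. How high is the barrier? Where on the path does the transition state lie? In how many stages do the bonds change? And how do the two ends of the path compare in energy? Each of them needs a number or a finding from the calculation. As a convention, unless something else is named, an energy here is an electronic energy at B3LYP-D3(BJ)/def2-SVP in the gas phase, and a barrier is counted from the minimum at the reactant end of the path.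

The atoms to watch are N3 and N1, the pair that ends up bonded, so the first thing to look up is their distance near the start of the stretch in which the bonds change. 2% into the stretch of the path in which the bonds change, the electronic energy at B3LYP-D3(BJ)/def2-SVP in the gas phase stands at 14.1 kcal/mol above the minimum at the reactant end of the path; N3-N1 is 2.45 Å long (bond order 0.09).

What has to be known next is the place of the top of the path. The transition state comes at 48% of the stretch of the path in which the bonds change. And how high is that top? The calculation gives a barrier in electronic energy above the minimum at the reactant end of the path at B3LYP-D3(BJ)/def2-SVP in the gas phase that comes to 20.5 kcal/mol, and beside it stands a barrier in electronic energy above the minimum at the reactant end of the path at ωB97M-V/def2-TZVP//B3LYP-D3(BJ)/def2-SVP in the gas phase that comes to 20.0 kcal/mol.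

A place on the path is one thing, and the progress of the bonds is another, so that has to be asked separately. How far have the bond changes come at the top? Judged by how far the bond changes have come, the transition state is early. And where does the new bond stand on its own account? N3-N1 reaches half of its change at 60% of the stretch of the path in which the bonds change. Is there a pause anywhere in all this? Along the path the bonds change in one stage.

Now back to the same pair of atoms, at the point right beside the transition state, with the distance and the bond order to be read once again. 49% into the stretch of the path in which the bonds change, the electronic energy at B3LYP-D3(BJ)/def2-SVP in the gas phase stands at 20.5 kcal/mol above the minimum at the reactant end of the path; N3-N1 is 1.97 Å long (bond order 0.46). At 49% of that stretch the path is not yet at its end: the energy there lies 19.4 kcal/mol above the minimum at the product end of the path. The calculation puts the two ends of the path at a reaction energy of 1.1 kcal/mol in electronic energy between the minima at the two ends of the path at B3LYP-D3(BJ)/def2-SVP in the gas phase. On the same geometries the more reliable ωB97M-V/def2-TZVP gives this step a reaction energy of -4.5 kcal/mol. In electronic energy the step is therefore downhill, not uphill.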